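`C[C:3](=[O:9])/[CH:7]=[C:1](/c1c(F)c(F)c(F)c(F)c1F)[CH3:2]`

We need a new H2-O9 bond, and H2-C2 has to break; the reaction on our board is `C[C:3](=[O:9])/[CH:7]=[C:1](/c1c(F)c(F)c(F)c(F)c1F)[CH3:2]>>C/[C:3]([OH:9])=[CH:7]/[C:1](c1c(F)c(F)c(F)c(F)c1F)=[CH2:2]`. Looking at the left side, we see that C2 is a methyl carbon on C1, that C1 also carries the ring with five fluorine atoms, and that C1 is double-bonded to C7. C7 is joined to the carbonyl carbon C3, which bears O9. H2 leaves C2 and ends up on O9. Around that move, C2-C1 rises to a double bond, C7-C3 rises to a double bond, C1-C7 drops to a single bond and C3-O9 drops to a single bond. As drawn, from left to right, this step is a [1,5] sigmatropic shift of hydrogen from a methyl group, cis to the carbonyl group, to the oxygen of an enone or enal, giving a dienol.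

What do we want to know? How high is the saddle point of this move? What is the reaction energy? How far does each number differ from one level of theory to another?

The saddle point and the minima on both sides come from an optimisation at B3LYP-D3(BJ)/def2-SVP, and every other level we write up is a single point on those geometries. What follows is electronic energy at B3LYP-D3(BJ)/def2-SVP in the gas phase wherever nothing else is named, with each barrier counted from the reactant at its lowest located minimum. For the move of H2 from C2 to O9, the calculation gives a barrier above the reactant at its lowest located minimum, in electronic energy at B3LYP-D3(BJ)/def2-SVP in the gas phase that comes to 27.2 kcal/mol. Beside it we write a reaction energy between the reactant and the product, each at its lowest located minimum, in electronic energy at B3LYP-D3(BJ)/def2-SVP in the gas phase that comes to 10.6 kcal/mol.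

Now we hold the geometries and change the level. We begin with the name already on the board and swap the basis set. This single point carries a barrier above the reactant at its lowest located minimum, in electronic energy at B3LYP-D3(BJ)/def2-TZVP//B3LYP-D3(BJ)/def2-SVP in the gas phase that comes to 28.5 kcal/mol. With B3LYP-D3(BJ)/def2-SVP as the reference, B3LYP-D3(BJ)/def2-TZVP//B3LYP-D3(BJ)/def2-SVP gives a barrier, counted from the reactant at its lowest located minimum, that is 1.3 kcal/mol higher, in electronic energy in the gas phase. For the whole step we note a reaction energy between the reactant and the product, each at its lowest located minimum, in electronic energy at B3LYP-D3(BJ)/def2-TZVP//B3LYP-D3(BJ)/def2-SVP in the gas phase that comes to 9.8 kcal/mol.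

Next on the board comes a new name with our reference basis set. Here we find a barrier above the reactant at its lowest located minimum, in electronic energy at PBE0-D3(BJ)/def2-SVP//B3LYP-D3(BJ)/def2-SVP in the gas phase that comes to 25.5 kcal/mol. With B3LYP-D3(BJ)/def2-SVP as the reference, PBE0-D3(BJ)/def2-SVP//B3LYP-D3(BJ)/def2-SVP gives a barrier, counted from the reactant at its lowest located minimum, that is 1.7 kcal/mol lower, in electronic energy in the gas phase. The step as a whole comes with a reaction energy between the reactant and the product, each at its lowest located minimum, in electronic energy at PBE0-D3(BJ)/def2-SVP//B3LYP-D3(BJ)/def2-SVP in the gas phase that comes to 9.9 kcal/mol.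

Then we take one further name with two basis sets, one after the other. The first of the pair yields a barrier above the reactant at its lowest located minimum, in electronic energy at M06-2X/6-31G(d)//B3LYP-D3(BJ)/def2-SVP in the gas phase that comes to 32.7 kcal/mol. With B3LYP-D3(BJ)/def2-SVP as the reference, M06-2X/6-31G(d)//B3LYP-D3(BJ)/def2-SVP gives a barrier, counted from the reactant at its lowest located minimum, that is 5.5 kcal/mol higher, in electronic energy in the gas phase. Its entry for the whole step is a reaction energy between the reactant and the product, each at its lowest located minimum, in electronic energy at M06-2X/6-31G(d)//B3LYP-D3(BJ)/def2-SVP in the gas phase that comes to 13.1 kcal/mol. The second of the pair yields a barrier above the reactant at its lowest located minimum, in electronic energy at M06-2X/6-311+G(d,p)//B3LYP-D3(BJ)/def2-SVP in the gas phase that comes to 30.5 kcal/mol. With B3LYP-D3(BJ)/def2-SVP as the reference, M06-2X/6-311+G(d,p)//B3LYP-D3(BJ)/def2-SVP gives a barrier, counted from the reactant at its lowest located minimum, that is 3.3 kcal/mol higher, in electronic energy in the gas phase. Its entry for the whole step is a reaction energy between the reactant and the product, each at its lowest located minimum, in electronic energy at M06-2X/6-311+G(d,p)//B3LYP-D3(BJ)/def2-SVP in the gas phase that comes to 8.4 kcal/mol.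

One name remains on our list. The last single point carries a barrier above the reactant at its lowest located minimum, in electronic energy at ωB97X-D/def2-TZVP//B3LYP-D3(BJ)/def2-SVP in the gas phase that comes to 30.5 kcal/mol. Next to it we write a reaction energy between the reactant and the product, each at its lowest located minimum, in electronic energy at ωB97X-D/def2-TZVP//B3LYP-D3(BJ)/def2-SVP in the gas phase that comes to 10.4 kcal/mol. With B3LYP-D3(BJ)/def2-SVP as the reference, ωB97X-D/def2-TZVP//B3LYP-D3(BJ)/def2-SVP gives a barrier, counted from the reactant at its lowest located minimum, that is 3.3 kcal/mol higher, in electronic energy in the gas phase.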